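How high is the barrier of this step, and what does its transition state look like: `COc1cccc([C:9]2=[C:1](C)[CH2:4][O:7][C:3](=O)[CH2:6]2)c1>>COc1cccc([C:9]([C:1](C)=[CH2:4])=[CH2:6])c1.O=[C:3]=[O:7]`?

Let us begin with what the forecaster could see, and what it could not. It saw the structures on both sides of the arrow, the bonds that change, the level of theory, the medium and the question being asked. The calculation itself stayed closed to it: every energy, length and bond order was hidden. So we should first read the drawing in the same way.

The reactant holds a six-membered ring made of C9, C1, C4, O7, C3 and C6. The ring's double bond joins C9 and C1. C9 carries the aryl ring with its methoxy group, and C1 carries a methyl group. C3 carries a carbonyl oxygen and is bonded to both O7 and C6. The products are `C=C(C)C(=C)c1cccc(OC)c1` and `O=C=O`. As drawn, from left to right, this step is a retro-hetero-Diels-Alder loss of carbon dioxide from a 3,6-dihydro-2-pyranone to a diene.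

Now compare the two sides of the arrow, bond by bond. Two bonds break, C6-C3 and C4-O7. C1-C4 and C6-C9 each rise to a double bond, and C9-C1 drops to a single bond. O7-C3 rises to a double bond, so C3 leaves with two double bonds to oxygen. C4 and C6 become the two methylene ends of the diene.

From here the forecaster went on to reason about energy and geometry. The forecaster reasoned that the ring would split in a single pericyclic event. It reasoned that the transition state would pay for two breaking sigma bonds and would get only partial compensation from the developing pi system. It guessed a value for the barrier from that cost. The forecaster argued that the aryl group on C9 and the methyl group on C1 should stabilise positive charge on the three carbons C4, C1 and C9. It concluded that lengthening the polar bond C4-O7 should be favoured and that the end on C3 and O7 would carry negative charge. The forecaster expected C4-O7 to be the more advanced bond and C6-C3 to lag a little, and it guessed a length at the transition state for each. It pictured both bonds as partly broken and the diene as partly formed, and it expected a central transition state.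

Now to the calculation, beginning with the energy. Unless something else is named, an energy here is an electronic energy with zero-point energy at B3LYP-D3(BJ)/def2-SVP in the gas phase, and a barrier is counted from the minimum at the reactant end of the path. The climb from the reactant comes out as a barrier in electronic energy with zero-point energy above the minimum at the reactant end of the path at B3LYP-D3(BJ)/def2-SVP in the gas phase that comes to 34.2 kcal/mol. The blind forecast of 41.0 kcal/mol for the barrier in electronic energy with zero-point energy above the minimum at the reactant end of the path at B3LYP-D3(BJ)/def2-SVP in the gas phase was 6.8 kcal/mol too high. The whole step comes with a reaction energy of -3.7 kcal/mol in electronic energy with zero-point energy between the minima at the two ends of the path at B3LYP-D3(BJ)/def2-SVP in the gas phase.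

Next comes the geometry, one breaking bond at a time. Take the carbon-carbon bond. The path runs from a C6-C3 distance of 1.52 Å at the reactant end of the path to a C6-C3 distance of 1.70 Å at the transition state. The forecast of 2.10 Å for C6-C3 was 0.40 Å too long. Now take the carbon-oxygen bond. Here the stretch runs from a C4-O7 distance of 1.43 Å at the reactant end of the path to a C4-O7 distance of 2.27 Å at the transition state. The forecast of 2.20 Å for C4-O7 was 0.07 Å too short, which counts as a hit.

What motion carries the molecule across the saddle point? The transition state has a single imaginary frequency of 392i cm-1. C6-C3 makes up 40% of the stretching of the two breaking bonds in the imaginary mode, and C4-O7 makes up 60% of the stretching of the two breaking bonds in the imaginary mode.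

How far has each bond come at that point? By bond order is meant the Wiberg bond order in the IAO basis, by charge the IAO charge. The bond order of C6-C3 at the transition state, 0.69, is larger than that of C4-O7, 0.25. The bonds of the growing diene show a bond order of 1.21 for C6-C9 at the transition state and a bond order of 1.52 for C1-C4. The bond between them shows a bond order of 1.33 for C9-C1, and the departing fragment has a bond order of 1.51 for O7-C3. Measured against the two ends of the path, C6-C3 stands at 29% of its change in bond order, and C4-O7 stands at 73% of its change in bond order. The two breaking bonds have made 51% of their change in bond order on average. Concerning the place of the saddle point on the path, the blind forecast that the transition state would be central holds: the saddle point is central.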